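Start with the groups on and next to the reacting atoms in `O=c1o[cH:3][cH:4][cH:7][cH:5]1.C[C:9](C)=[CH2:1]>>C[C:9]1(C)[C@H:3]2OC(=O)[C@H:5]([CH:7]=[CH:4]2)[CH2:1]1`.

As drawn, from left to right, this step is a Diels-Alder reaction of a 2-pyrone with an alkene.

On the left stands the pyrone `O=c1[cH:5][cH:7][cH:4][cH:3]o1`, a six-membered ring with an ester group built into it. The ring oxygen of that ester sits on C3, and its carbonyl carbon sits on C5, with one hydrogen on each of these two atoms. Its partner is isobutene, `[CH2:1]=[C:9](C)C`, whose double bond has a methylene end at C1 and two methyl groups on C9. On the right stands a single molecule, `C[C:9]1(C)[CH2:1][C@H:5]2[CH:7]=[CH:4][C@@H:3]1OC2=O`. The new bond C5-C1 ties the methylene end to the carbon beside the carbonyl. The new bond C3-C9 ties the carbon with the two methyl groups to the carbon beside the ring oxygen. C1-C9 drops to a single bond. In the old ring, C4-C3 and C5-C7 each drop to a single bond, and C7-C4 rises to a double bond. The product is bicyclic, and its new all-carbon ring has six members. C9 is a quaternary carbon on the product side. C3 and C5 are drawn with defined stereochemistry there.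

In this class two molecules become one; a single level serves throughout, B3LYP-D3(BJ)/def2-SVP in the gas phase, for geometries and harmonic frequencies too; for both reaction energies the reactant side's energy is taken off the product side's: a difference between the separate, relaxed molecules of the two sides; each species counts as an ideal gas at 1 atm, 298.15 K. A correction of +18.7 kcal/mol leads from this step's reaction energy of -24.1 kcal/mol in electronic energy to -5.4 kcal/mol in free energy. By itself the entropy term is +15.2 kcal/mol: of two molecules' translation and rotation only one molecule's is left in the product; the rest of the correction, +3.5 kcal/mol, is zero-point energy and thermal enthalpy. For the 22,021 computed steps of whatever class in which two molecules become one, the largest with 28 non-hydrogen atoms, the median of the corrections is +18.1 kcal/mol and four in five fall between +16.1 kcal/mol and +19.7 kcal/mol; where no class is known, add 18.1 kcal/mol to the electronic reaction energy and keep a margin of 2.0 kcal/mol. That count is mostly of cycloadditions, though, and a whole class of any kind can lie outside its margin, often at about 15 kcal/mol. Set apart as this class, 317 counted steps show a median correction of +18.8 kcal/mol, with +18.1 kcal/mol to +19.5 kcal/mol for four in five; this step lies inside that range. For a further step of the class: add 18.8 kcal/mol to its electronic reaction energy to obtain the one in free energy; margin 0.7 kcal/mol (how far that range reaches from its median); what the margin covers is the correction's spread, not the error of a reaction energy. Worked on this step, the rule by the count of molecules gives -6.0 kcal/mol; computed: -5.4 kcal/mol; 0.6 kcal/mol apart, inside the count's margin of 2.0 kcal/mol. With the class known, -24.1 kcal/mol plus 18.8 kcal/mol comes to -5.3 kcal/mol, which leaves 0.1 kcal/mol to the computed -5.4 kcal/mol, inside the class's margin of 0.7 kcal/mol; on this step the class's rule is the closer of the two.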